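Two peroxy acids meet one alkene. The alkene is `C[C:5](Br)=[CH2:10]`: C5 bears the bromine and a methyl group, and C10 is a methylene end. The isopropyl member brings `CC(C)[C:7](=[O:2])[O:8][OH:6]`, and the 3,5-difluorophenyl member brings `Fc1cc(F)cc([C:7](=[O:2])[O:8][OH:6])c1`. In each acid C7 carries the varied group, a double bond to O2 and a single bond to O8, and O8 is joined to O6, which bears H6. The whole step, drawn for the isopropyl member, is `C[C:5](Br)=[CH2:10].CC(C)[C:7](=[O:2])[O:8][OH:6]>>C[C@:5]1(Br)[CH2:10][O:6]1.CC(C)[C:7]([OH:2])=[O:8]`. Three bonds form, C10-O6, C5-O6 and H6-O2, and two break, O6-O8 and O6-H6. As drawn, C5-C10 and C7-O2 each drop to a single bond and O8-C7 rises to a double bond. The varied group stands on C7, an atom that forms and breaks no bond in the drawing, next to O8, which parts from O6, and O2, which takes up H6.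

The forecaster reasoned that the carboxyl fragment would develop negative charge as the outer oxygen transfers. It reasoned that the two fluorines and the ring would stabilise that fragment and weaken the peroxide bond. The isopropyl group was expected to raise the energy of the fragment and leave the outer oxygen less electrophilic. The forecaster argued that the bromine on the alkene should make the step more sensitive to the oxidant and widen the spread between the members. The forecaster concluded that the 3,5-difluorophenyl member would have the lower barrier and put a definite size on the gap.

Energies are given in electronic energy at ωB97M-V/def2-TZVP//B3LYP-D3(BJ)/def2-SVP in the gas phase and a barrier is counted from the separated molecules, unless something else is named. The blind forecast that the 3,5-difluorophenyl member would have the lower barrier holds: the barrier in electronic energy above the separated molecules at ωB97M-V/def2-TZVP//B3LYP-D3(BJ)/def2-SVP in the gas phase for the isopropyl member, 27.5 kcal/mol, is higher than that for the 3,5-difluorophenyl member, 24.4 kcal/mol. Set side by side, the barrier in electronic energy above the separated molecules at ωB97M-V/def2-TZVP//B3LYP-D3(BJ)/def2-SVP in the gas phase of the isopropyl member lies 3.1 kcal/mol above that of the 3,5-difluorophenyl member. As to the size of this gap, the blind forecast of 3.0 kcal/mol for the gap by which the 3,5-difluorophenyl member would lie below the other, both barriers taken in electronic energy above the separated molecules at ωB97M-V/def2-TZVP//B3LYP-D3(BJ)/def2-SVP in the gas phase, came out 0.1 kcal/mol too small, which counts as a hit.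

The transition states can now be read bond by bond. Bond orders are Wiberg bond orders in the IAO basis and charges are IAO charges, at B3LYP-D3(BJ)/def2-SVP. What happens at O6-O8, the peroxide bond beside the carbon with the varied group? O6-O8 and C10-O6 are about equally far along at the transition state of the isopropyl member, and O6-O8 is further along than C5-O6 at the transition state of the isopropyl member. At the transition state of the 3,5-difluorophenyl member, O6-O8 is further along than C5-O6, and at the transition state of the 3,5-difluorophenyl member, H6-O2 is less advanced than O6-O8. The two new bonds to O6 end on different alkene carbons, C10 at the methylene end and C5 at the carbon with the bromine. At the transition state of the isopropyl member, C5-O6 is less advanced than C10-O6, and C10-O6 is further along than C5-O6 at the transition state of the 3,5-difluorophenyl member. The proton remains: H6 passes from O6 to O2. At the transition state of the isopropyl member, H6-O2 and O6-H6 are about equally far along, and at the transition state of the 3,5-difluorophenyl member, H6-O2 and O6-H6 are about equally far along. Set against C10-O6, at the transition state of the isopropyl member, H6-O2 is less advanced than C10-O6, and C10-O6 is further along than H6-O2 at the transition state of the 3,5-difluorophenyl member. The two members are about the same in the mean share of their change in bond order that the several forming and breaking bonds have made, the charge on C10, the charge on C5, the charge on O6, the charge on H6, the charge on O8, the charge on O2 and the synchronicity, all at the transition state. The transition state is early in both members.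

The step ends in `C[C@]1(Br)CO1` and the carboxylic acid of each member, `CC(C)C(=O)O` or `O=C(O)c1cc(F)cc(F)c1`. For this end point, the reaction energy in electronic energy between the separate, relaxed molecules of the two sides at ωB97M-V/def2-TZVP//B3LYP-D3(BJ)/def2-SVP in the gas phase for the 3,5-difluorophenyl member, -51.3 kcal/mol, is lower than that for the isopropyl member, -49.6 kcal/mol. Last, the barrier in electronic energy above the separated molecules at B3LYP-D3(BJ)/def2-SVP in the gas phase for the isopropyl member, 14.7 kcal/mol, is higher than that for the 3,5-difluorophenyl member, 12.8 kcal/mol.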